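As drawn in `CC(=O)c1cccc(-[n:2]2[n:6][c:5](C)[o:9][c:3]2=O)c1>>CC(=O)c1cccc([N-:2][N+:6]#[C:5]C)c1.O=[C:3]=[O:9]`, N2 bears a benzene ring, and that ring carries an acetyl group in the meta position relative to N2. C5 bears a methyl group, and C3 bears an exocyclic carbonyl oxygen. Within the ring, N6 stands between N2 and C5, and O9 stands between C5 and C3. The reactant is a neutral molecule with a five-membered heterocycle built from two nitrogens, two carbons and one oxygen, linked through one of its nitrogens to the benzene ring. Two ring bonds break in this step: C5-O9 breaks, separating the ring oxygen from the methyl-bearing carbon, and N2-C3 breaks, separating the carbonyl carbon from the aryl-bearing nitrogen. C3 leaves with O9 and its carbonyl oxygen as carbon dioxide, in which C3-O9 rises to a double bond. The other product is an open chain running through N2, N6 and C5. In it N6 and C5 are joined by a triple bond, N6 carries a formal positive charge, and N2 carries a formal negative charge.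

For this reaction's class there is a card (the numbers of one class's reactions, counted together), made from 33 reactions that we computed ourselves; as drawn, each is a loss of carbon dioxide from a 1,3,4-oxadiazol-2(3H)-one to a nitrile imine; all of them start from a 1,3,4-oxadiazol-2(3H)-one with a methyl, phenyl or pentafluorophenyl group at position 5 and a carbon-bound group on the nitrogen at position 3. Energies are electronic energies at ωB97M-V/def2-TZVP//B3LYP-D3(BJ)/def2-SVP in the gas phase; a barrier counts from the minimum at the reactant end of the path. From 57.3 kcal/mol to 60.1 kcal/mol run the middle eight tenths of the card's barriers; the median of all is 59.2 kcal/mol. For a member left out, the estimate by the others' median lies 0.9 kcal/mol from its calculated barrier on the mean; it comes within two kcal/mol for 88% of the members. Left out in its turn, this reaction is given 59.2 kcal/mol. 58.6 kcal/mol is the barrier from this reaction's own calculation. Among the card's barriers this one lies inside the span that holds eight of ten. 0.6 kcal/mol too high: so the estimate came out, a miss smaller than the card's mean error of 0.9 kcal/mol. At the saddle point, for C5-O9 the card's middle eight tenths run from 2.27 Å to 2.46 Å, the card's estimate is 2.30 Å, the calculated length 2.30 Å; for N2-C3 the card's middle eight tenths run from 1.66 Å to 1.78 Å, the card's estimate is 1.76 Å, the calculated length 1.75 Å.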